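The ring of atoms where the bonds change has five members at the saddle point of this step: `[CH2:5]=[N+:2]=[N-:1].C[C:6]1=[C:8](C)C(=O)OC1=O>>C[C@:6]12C(=O)OC(=O)[C@@:8]1(C)[N:1]=[N:2][CH2:5]2`. Going round it: C5, N2, N1, C8, C6, back to C5.

Take the left partner on its own. It is diazomethane, a chain of three heavy atoms: C5 is the methylene end, N2 is the middle atom with the formal plus, and N1 is the terminal atom with the formal minus. C5-N2 and N2-N1 are both drawn as double bonds.

The right partner is dimethylmaleic anhydride. C6 and C8 are the two alkene carbons of its ring. Each carries one methyl group and one carbonyl carbon, and the two carbonyl carbons are tied through the ring oxygen. C6 and C8 have identical substituents as drawn, so swapping them gives the same connectivity in the product.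

Now count what has to change to get from the two partners to the product. Both ends of the chain have to bond to the alkene carbons: C5-C6 forms and N1-C8 forms, two new bonds in the same step. C6-C8 drops to a single bond, and it remains as the bond shared by the anhydride ring and the new ring. C5-N2 drops to a single bond as well. N2-N1 is drawn double in the partner and double in the product.

The product as drawn has no formal charges on nitrogen. C5 is now a ring methylene between N2 and C6. C6 has four carbon neighbours, C8 has three carbon neighbours and N1, and neither carries a hydrogen.

How high is this saddle point?

Each number in a solvent rests on single points at the gas-phase geometries, in electronic energy at B3LYP-D3(BJ)/def2-SVP, and is set against the gas phase; the barrier is counted from the complex of the two partners; up to 0.5 kcal/mol counts as about the same. The calculation gives the step a barrier of 16.1 kcal/mol in the gas phase. The conductor-like model lowers the barrier by 3.1 kcal/mol in acetonitrile and lowers it by 1.6 kcal/mol in toluene. SMD lowers the barrier by 2.9 kcal/mol in acetonitrile and lowers it by 1.1 kcal/mol in toluene. The conductor-like model and SMD lie within 0.5 kcal/mol of each other in the barrier, for each solvent. By charge is meant the IAO charge. The labelled atoms are C5, N2 and N1 of the diazomethane chain and the alkene carbons C6 and C8 of the anhydride; at them C5-C6 forms, N1-C8 forms, C5-N2 drops to a single bond, C6-C8 drops to a single bond, and N2-N1 stands double in both drawings. At the transition state the labelled atoms bear 0.26 e less charge, signs aside, than at the reactant end of the path. Take 100 steps computed alike whose labelled atoms bear over 0.10 e less charge, signs aside, at the transition state: acetonitrile in the conductor-like model lowers the barrier in 30 of them, leaves it about the same in 35 and raises it in 35; this step is among the 30 with the lower barrier; in SMD acetonitrile lowers this step's barrier.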